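`C[C:6](=[O:3])[C:9](C(F)F)=[C:8]=[O:10].[CH2:5]=[O:7]`

Question: what changes in the ring-forming addition of the ketene `C[C:6](=[O:3])[C:9](=[C:8]=[O:10])C(F)F` to an aldehyde when the group on C5 goes from hydrogen to methyl?

In the ketene, O3 is the acetyl oxygen on C6, and C8 is the ketene carbon on C9, which also bears the difluoromethyl group. The partner is `[CH2:5]=[O:7]` in the hydrogen member and `C[CH:5]=[O:7]` in the methyl member, with C5 as its carbonyl carbon and O7 as its carbonyl oxygen. The reaction of the hydrogen member as drawn is `C[C:6](=[O:3])[C:9](C(F)F)=[C:8]=[O:10].[CH2:5]=[O:7]>>C[C:6]1=[C:9](C(F)F)[C:8](=[O:10])[O:7][CH2:5][O:3]1`. Two bonds form, O3-C5 and C8-O7. As drawn, O3-C6 drops to a single bond, C9-C8 drops to a single bond, C5-O7 drops to a single bond, and C6-C9 rises to a double bond. The group that varies stands directly on C5, an atom that takes on a new bond, and next to O7, the atom that takes on the other one.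

How high is the barrier in each member, and what happens at each new bond in the transition state? For the energies, barriers are counted from the separated molecules; unless something else is named they are given in electronic energy, in the gas phase, at ωB97M-V/def2-TZVP//B3LYP-D3(BJ)/def2-SVP. In the calculation, going from the hydrogen member to the methyl member lowers the barrier in electronic energy above the separated molecules at ωB97M-V/def2-TZVP//B3LYP-D3(BJ)/def2-SVP in the gas phase by 1.1 kcal/mol, from 4.0 kcal/mol to 2.9 kcal/mol. The two members also carry a second pair of barriers, where the barrier in electronic energy above the separated molecules at B3LYP-D3(BJ)/def2-SVP in the gas phase for the hydrogen member, -0.2 kcal/mol, is higher than that for the methyl member, -1.4 kcal/mol.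

For the progress of each bond, by bond order is meant the Wiberg bond order in the IAO basis, at B3LYP-D3(BJ)/def2-SVP. The bond at the changed carbon is O3-C5. Here O3-C5 at the transition state of the hydrogen member, 2.21 Å, is shorter than that bond at the transition state of the methyl member, 2.35 Å, and the share of its change in bond order that O3-C5 has made at the transition state of the hydrogen member, 15%, is larger than that at the transition state of the methyl member, 9%. The bond at the neighbouring oxygen is C8-O7. For this one, C8-O7 at the transition state of the hydrogen member, 2.16 Å, is longer than that bond at the transition state of the methyl member, 2.10 Å, while the share of its change in bond order that C8-O7 has made at the transition state of the hydrogen member, 16%, and that at the transition state of the methyl member, 20%, are about the same.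

Now each member on its own. In the hydrogen member, C8-O7 at the transition state of the hydrogen member, 2.16 Å, is shorter than O3-C5, 2.21 Å, and at the transition state of the hydrogen member, C8-O7 and O3-C5 are about equally far along. Turning to the methyl member, C8-O7 at the transition state of the methyl member, 2.10 Å, is shorter than O3-C5, 2.35 Å. For the pair, the transition state is early in both members.

The step ends at the ring `CC1=C(C(F)F)C(=O)OCO1` in the hydrogen member and `CC1=C(C(F)F)C(=O)O[C@H](C)O1` in the methyl member. As computed, the reaction energy in electronic energy between the separate, relaxed molecules of the two sides at ωB97M-V/def2-TZVP//B3LYP-D3(BJ)/def2-SVP in the gas phase for the methyl member, -35.3 kcal/mol, is higher than that for the hydrogen member, -37.3 kcal/mol.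

Which distance at the transition state goes with the barrier in this pair?

In this pair the lower barrier in electronic energy above the separated molecules at ωB97M-V/def2-TZVP//B3LYP-D3(BJ)/def2-SVP in the gas phase goes with the shorter C8-O7 distance at the transition state.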